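The three-atom partner `[CH:1]#[N+:6][O-:7]` is a chain of C1, N6 and O7: C1 carries one hydrogen, N6 is drawn with a positive formal charge and O7 with a negative one. The other partner, `O=C1C=CC(=O)N1C[CH:9]=[CH2:5]`, holds two carbon-carbon double bonds. One lies inside the five-membered imide ring, between two carbonyl groups; the other is the terminal allyl double bond C9-C5, held apart from the ring nitrogen by a methylene group. C5 is the unsubstituted methylene end, and C9 bears one hydrogen and the methylene link to the imide. In the product `O=C1C=CC(=O)N1C[C@H:9]1[CH:1]=[N:6][O:7][CH2:5]1` the imide ring is drawn unchanged, so the allyl double bond is the one that reacts. C1-C9 forms and O7-C5 forms, two new bonds in the same step. C9-C5 drops to a single bond, and C1-N6, drawn triple in the chain, is drawn double in the product. C9 becomes a stereocentre that carries the imide-bearing methylene group, while oxygen ends on the unsubstituted carbon. At the saddle point the reacting atoms C1, N6, O7, C5 and C9 form a ring of five atoms. The saddle point and the minima on both sides were optimised at B3LYP-D3(BJ)/def2-SVP in the gas phase, and every other level enters as a single point on those structures. How high is the barrier at the level of the optimisation? What does each other level give for the same step, and how many kilocalories per mole lie between one answer and another? On the convention of the energies, what follows is electronic energy at B3LYP-D3(BJ)/def2-SVP in the gas phase wherever nothing else is named, with each barrier counted from the separated molecules. For the climb to the saddle point the calculation gives a barrier of 9.3 kcal/mol in electronic energy above the separated molecules at B3LYP-D3(BJ)/def2-SVP in the gas phase. The second basis set with the same functional yields a barrier of 12.0 kcal/mol in electronic energy above the separated molecules at B3LYP-D3(BJ)/def2-TZVP//B3LYP-D3(BJ)/def2-SVP in the gas phase. Next in the series stands a barrier of 14.4 kcal/mol in electronic energy above the separated molecules at M06-2X/6-311+G(d,p)//B3LYP-D3(BJ)/def2-SVP in the gas phase. The fourth level of the series returns a barrier of 14.4 kcal/mol in electronic energy above the separated molecules at ωB97X-D/6-311+G(d,p)//B3LYP-D3(BJ)/def2-SVP in the gas phase.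

The other quantity of the step is the reaction energy, and the optimised structures have a -45.3 kcal/mol reaction energy in electronic energy between the separate, relaxed molecules of the two sides at B3LYP-D3(BJ)/def2-SVP in the gas phase. The single points come to a -40.7 kcal/mol reaction energy in electronic energy between the separate, relaxed molecules of the two sides at B3LYP-D3(BJ)/def2-TZVP//B3LYP-D3(BJ)/def2-SVP in the gas phase, then a -50.6 kcal/mol reaction energy in electronic energy between the separate, relaxed molecules of the two sides at M06-2X/6-311+G(d,p)//B3LYP-D3(BJ)/def2-SVP in the gas phase. The remaining value is a -48.4 kcal/mol reaction energy in electronic energy between the separate, relaxed molecules of the two sides at ωB97X-D/6-311+G(d,p)//B3LYP-D3(BJ)/def2-SVP in the gas phase.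

The shifts of the barrier are counted against the level of the optimisation, in the same order. Going from B3LYP-D3(BJ)/def2-SVP to B3LYP-D3(BJ)/def2-TZVP//B3LYP-D3(BJ)/def2-SVP, in electronic energy in the gas phase, raises the barrier, counted from the separated molecules, by 2.7 kcal/mol. Going from B3LYP-D3(BJ)/def2-SVP to M06-2X/6-311+G(d,p)//B3LYP-D3(BJ)/def2-SVP, in electronic energy in the gas phase, raises the barrier, counted from the separated molecules, by 5.1 kcal/mol. Going from B3LYP-D3(BJ)/def2-SVP to ωB97X-D/6-311+G(d,p)//B3LYP-D3(BJ)/def2-SVP, in electronic energy in the gas phase, raises the barrier, counted from the separated molecules, by 5.2 kcal/mol.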